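Which number do I give when someone asks for the barrier of this step? Let us start with the drawing, because every answer belongs to the same saddle point: `F[C:9]([CH:4]=[C:5]=[O:1])=[O:8].C[C:10]#[C:7]C>>C[c:10]1[o:8][c:9](F)[cH:4][c:5](=[O:1])[c:7]1C`. On the left, C9 carries a fluorine and a double bond to O8, and it is joined to C4, which bears one hydrogen. C4 is doubly bonded to C5, and C5 is doubly bonded to O1. On the right, C10 and C7 are the two alkyne carbons, and each carries a methyl group. To reach the product, O8-C10 forms and C5-C7 forms, and the fluorine stays on C9. As drawn, from left to right, this step is a [4+2] cycloaddition of an alpha-oxoketene with an alkyne to a 4H-pyran-4-one.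

Two questions are open. How high does the saddle point stand in each kind of energy? And from which starting point is it counted?

One convention has to be fixed for the numbers: unless something else is named, an energy here is an electronic energy at ωB97M-V/def2-TZVP on geometries from B3LYP-D3(BJ)/def2-SVP in the gas phase, and a barrier is counted from the separated molecules. On that footing the calculation finds a barrier of 20.7 kcal/mol in electronic energy above the separated molecules at ωB97M-V/def2-TZVP//B3LYP-D3(BJ)/def2-SVP in the gas phase. With zero-point energy included, the saddle point stands at a barrier of 22.0 kcal/mol in electronic energy with zero-point energy above the separated molecules at ωB97M-V/def2-TZVP//B3LYP-D3(BJ)/def2-SVP in the gas phase. Enthalpy places it at a barrier of 21.1 kcal/mol in enthalpy above the separated molecules at ωB97M-V/def2-TZVP//B3LYP-D3(BJ)/def2-SVP in the gas phase.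

Now for the quantity that enters a rate constant. The free energy of activation is the difference in Gibbs free energy between the transition state and the starting point of the count. Here that comes to a barrier of 34.4 kcal/mol in free energy (harmonic, 1 atm) above the separated molecules at ωB97M-V/def2-TZVP//B3LYP-D3(BJ)/def2-SVP in the gas phase. The Grimme treatment of the low modes gives a barrier of 34.2 kcal/mol in free energy (low modes after Grimme, 1 atm) above the separated molecules at ωB97M-V/def2-TZVP//B3LYP-D3(BJ)/def2-SVP in the gas phase. A change of standard state gives a barrier of 32.5 kcal/mol in free energy (harmonic, 1 M) above the separated molecules at ωB97M-V/def2-TZVP//B3LYP-D3(BJ)/def2-SVP in the gas phase. Both choices applied at once give a barrier of 32.3 kcal/mol in free energy (low modes after Grimme, 1 M) above the separated molecules at ωB97M-V/def2-TZVP//B3LYP-D3(BJ)/def2-SVP in the gas phase.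

Next comes the starting point. Counted the other way, the calculation has a barrier of 24.3 kcal/mol in electronic energy above the complex of the two partners at ωB97M-V/def2-TZVP//B3LYP-D3(BJ)/def2-SVP in the gas phase. For the free energy, the same saddle point stands at a barrier of 28.9 kcal/mol in free energy (harmonic, 1 atm) above the complex of the two partners at ωB97M-V/def2-TZVP//B3LYP-D3(BJ)/def2-SVP in the gas phase. Counted from the complex of the two partners the barrier in electronic energy at B3LYP-D3(BJ)/def2-SVP in the gas phase is 4.6 kcal/mol higher than counted from the separated molecules. Keep basis-set superposition in mind: with a double-zeta basis, partners that sit close use each other's basis functions, so the complex and the saddle point both come out a few kcal/mol too low relative to the separated molecules.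

Where does the step lead? The path ends on a reaction energy of -42.8 kcal/mol in electronic energy between the minima at the two ends of the path at B3LYP-D3(BJ)/def2-SVP in the gas phase. The step also has a reaction energy of -39.0 kcal/mol in electronic energy between the minima at the two ends of the path at ωB97M-V/def2-TZVP//B3LYP-D3(BJ)/def2-SVP in the gas phase.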